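Start with what the forecaster could see, and what stayed hidden. It had the two drawn structures, the bonds that change, and the question. It had no energy, no distance and no charge from any calculation. You are in the same seat for a moment, so look at the drawing: `C#CC(=O)[C@@H]1[NH:2][CH2:4]1>>C#CC(=O)[C@@H]1[NH2+:2][CH-:4]1`.

What do you read off it? The reactant `C#CC(=O)[C@H]1[CH2:4][NH:2]1` holds a three-membered ring made of one nitrogen and two carbons. One ring carbon carries the ketone group with its alkyne end. The other ring carbon is C4, and it sits next to N2. The hydrogen H4 leaves C4 and lands on N2. So C4-H4 breaks and N2-H4 forms. In the product `C#CC(=O)[C@H]1[CH-:4][NH2+:2]1` the nitrogen is drawn with a positive formal charge and C4 with a negative one. The reacting atoms N2, C4 and H4 make a ring of three atoms at the saddle point.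

How did the forecaster go on from there? The forecaster reasoned that the hydrogen would have to cross a single ring bond with no helper at hand. It pictured a tight triangle in which H4 would bridge C4 and N2 with poor overlap on both sides. The forecaster argued that the ketone and the alkyne could not spread the new negative charge, since that charge would arise on the other ring carbon. It therefore expected a product of high energy and a very costly climb. From that the forecaster inferred that the saddle point should look like the product. It expected C4-H4 to be stretched and N2-H4 to be already fairly short.

Now the calculation. Where does H4 stand at the top? The calculation gives 1.18 Å for N2-H4 and 1.38 Å for C4-H4 at the transition state. For your bearings, it also gives a C4-H4 distance of 1.10 Å at the reactant end of the path and an N2-H4 distance of 1.02 Å at the product end of the path.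

How far have the bonds changed? A word on definitions: the charges are IAO charges and the bond orders are of Wiberg's kind, in the IAO basis, at B3LYP-D3(BJ)/def2-SVP. With that settled, on average the two forming and breaking bonds stand at 59% of their change in bond order at the transition state. As for the course of the path, along the path the bonds change in one stage.

How high is the top? On conventions, what follows is electronic energy at ωB97M-V/def2-TZVP on geometries from B3LYP-D3(BJ)/def2-SVP in the gas phase wherever nothing else is named, with each barrier counted from the minimum at the reactant end of the path. The calculation gives a 68.7 kcal/mol barrier in electronic energy above the minimum at the reactant end of the path at ωB97M-V/def2-TZVP//B3LYP-D3(BJ)/def2-SVP in the gas phase.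

Now go through the guesses one at a time. On the climb: the blind forecast of 68.0 kcal/mol for the barrier in electronic energy above the minimum at the reactant end of the path at ωB97M-V/def2-TZVP//B3LYP-D3(BJ)/def2-SVP in the gas phase came out 0.7 kcal/mol too low, which counts as a hit. On the new bond to nitrogen: the blind forecast of 1.28 Å for N2-H4 at the transition state came out 0.10 Å too long, which counts as a hit. On the old bond to carbon: the forecast of 1.38 Å for C4-H4 came out exactly right, which counts as a hit. On the look of the saddle point: the blind forecast that the transition state would be late does not hold: this is a central transition state.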